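Read the reactant from its named atoms. In `[H]/N=C\N(C)[CH:2]([NH2:4])[CH3:6]` the carbon C2 has four different neighbours: one hydrogen, the methyl carbon C6, the amino nitrogen N4, and a second nitrogen that bears a methyl group and a carbon double-bonded to an imine nitrogen. N4 carries two hydrogens, and one of these is H4. The imine end of the molecule carries no label and stands unchanged on both sides of the reaction as drawn: `[H]/N=C\N(C)[CH:2]([NH2:4])[CH3:6]>>[H]/N=C\N(C)/[CH:2]=[N:4]/[H].[CH4:6]`.

Across the arrow, H4 has moved from N4 to C6, C6 has left C2 as `[CH4:6]`, and what remains is `[H]/N=C\N(C)/[CH:2]=[N:4]/[H]`. One new bond, C6-H4, forms; two bonds, N4-H4 and C2-C6, break; and C2-N4 rises to a double bond. C2 gives up a carbon neighbour and keeps both nitrogens, N4 gives up a hydrogen, and C6 takes one up. The hydrogen on C2 and the second hydrogen on N4 stay where they are, as does the methyl group on the second nitrogen. At the transition state the reacting atoms form a ring of four atoms: C2, N4, H4 and C6.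

The drawing gives neither the place of the transition state on the path nor its height; for these the discussion turns to the calculation. It stays with this one step, followed along its computed path from the reactant end to the product end. Two conventions apply from here on. What follows is electronic energy at B3LYP-D3(BJ)/def2-SVP in the gas phase wherever nothing else is named, with each barrier counted from the minimum at the reactant end of the path. Bond orders are Wiberg bond orders in the IAO basis.

Where does the transition state lie? The transition state comes at 69% of the stretch of the path in which the bonds change. The bonds to look at there are N4-H4 and C6-H4, both on H4, and C2-C6: 69% into the stretch of the path in which the bonds change, the electronic energy at B3LYP-D3(BJ)/def2-SVP in the gas phase stands at 91.5 kcal/mol above the minimum at the reactant end of the path; C6-H4 is 1.58 Å long (bond order 0.26), N4-H4 is 1.25 Å long (0.43), C2-C6 is 2.32 Å long (0.26).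

How high does that saddle point stand? The calculation gives a barrier of 91.5 kcal/mol in electronic energy above the minimum at the reactant end of the path at B3LYP-D3(BJ)/def2-SVP in the gas phase. Beside it stands a barrier of 95.3 kcal/mol in electronic energy above the minimum at the reactant end of the path at ωB97M-V/def2-TZVP//B3LYP-D3(BJ)/def2-SVP in the gas phase.

How far have the changing bonds come by that point? The three forming and breaking bonds have made 52% of their change in bond order at the transition state, on average: by that measure (under 40% early, over 60% late) it is central; where it lies on the way, in per cent of the stretch, is another measure. Along the path the bonds change in one stage.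

How do C6-H4, N4-H4 and C2-C6 stand beyond the transition state? 96% into the stretch of the path in which the bonds change, the electronic energy at B3LYP-D3(BJ)/def2-SVP in the gas phase stands at 45.0 kcal/mol above the minimum at the reactant end of the path; C6-H4 is 1.06 Å long (bond order 0.86), N4-H4 is 1.73 Å long (0.03), C2-C6 is 2.37 Å long (0.02). The point at 96% of that stretch is not the path's end: its energy stands 41.0 kcal/mol above the minimum at the product end of the path. The step as a whole has a reaction energy of 4.0 kcal/mol in electronic energy between the minima at the two ends of the path at B3LYP-D3(BJ)/def2-SVP in the gas phase.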